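The first reaction as drawn is `Br[c:6]1[cH:9][cH:8]o[cH:1]1.FC(F)(F)/[N:3]=[CH:2]/c1ccccc1>>FC(F)(F)[N:3]1[C@@H:8]2O[C@@H:1]([C:6](Br)=[CH:9]2)[C@@H:2]1c1ccccc1`. The furan `Br[c:6]1[cH:9][cH:8]o[cH:1]1` carries bromine on C6, next to C1, and C1 and C8 both sit on the ring oxygen. In the imine `FC(F)(F)/[N:3]=[CH:2]/c1ccccc1`, a phenyl group sits on C2 and a trifluoromethyl group sits on N3. The second reaction has the same furan and the imine `N#CC/[N:3]=[CH:2]/c1ccccc1`, with a cyanomethyl group on N3. That group is the one change. It stands on an atom that gains a bond: C8-N3 forms, and C1-C2 forms on the neighbouring imine carbon.

What might the change do to the barrier? The forecaster reasoned that a trifluoromethyl group directly on N3 would pull strongly on the imine and make C2 a much better electrophile for the furan. The forecaster reasoned that the cyano group would pull more weakly from one saturated carbon away. It expected a poorer nucleophile at N3 to take back part of that advantage. The forecaster concluded that the activation of C2 should weigh more, and that the trifluoromethyl member should have the lower barrier. It guessed a size for the gap as well. Here the level is ωB97M-V/def2-TZVP//B3LYP-D3(BJ)/def2-SVP in the gas phase, energies are told in electronic energy and a barrier is measured from the separated molecules, save where something else is named. The blind forecast that the trifluoromethyl member would have the lower barrier holds: the barrier in electronic energy above the separated molecules at ωB97M-V/def2-TZVP//B3LYP-D3(BJ)/def2-SVP in the gas phase for the cyanomethyl member, 23.0 kcal/mol, is higher than that for the trifluoromethyl member, 20.5 kcal/mol. On the size of the gap, the blind forecast of 3.0 kcal/mol for the gap by which the trifluoromethyl member would lie below the other, both barriers taken in electronic energy above the separated molecules at ωB97M-V/def2-TZVP//B3LYP-D3(BJ)/def2-SVP in the gas phase, came out 0.5 kcal/mol too large, which counts as a hit.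

How do the two barriers stand in the calculation? From the trifluoromethyl group to the cyanomethyl group, the barrier in electronic energy above the separated molecules at ωB97M-V/def2-TZVP//B3LYP-D3(BJ)/def2-SVP in the gas phase of the cyanomethyl member lies 2.5 kcal/mol above that of the trifluoromethyl member. With the energies of the geometries, the barrier in electronic energy above the separated molecules at B3LYP-D3(BJ)/def2-SVP in the gas phase for the trifluoromethyl member, 18.8 kcal/mol, is lower than that for the cyanomethyl member, 21.4 kcal/mol.

What do the two transition states look like? For what comes next, by bond order is meant the Wiberg bond order in the IAO basis, by charge the IAO charge, at B3LYP-D3(BJ)/def2-SVP. The group stands on N3. The bond to ask about is C8-N3, the one that N3 gains. In the optimised structures, C8-N3 at the transition state of the cyanomethyl member, 2.03 Å, is shorter than that bond at the transition state of the trifluoromethyl member, 2.10 Å. The other bond that forms is C1-C2, between the furan and the imine carbon. There, C1-C2 at the transition state of the trifluoromethyl member, 1.93 Å, is shorter than that bond at the transition state of the cyanomethyl member, 1.97 Å.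

What sits on the reacting atoms? On the atom that bears the group, the charge on N3 at the transition state of the cyanomethyl member, -0.33 e, is more positive than that at the transition state of the trifluoromethyl member, -0.38 e. At the carbons, the two members are about the same in the charge on C1, the charge on C8 and the charge on C2, all at the transition state. As for the position along the path, the transition state is central in both members.

Where does the step end? In the products `FC(F)(F)[N:3]1[C@H:8]2[CH:9]=[C:6](Br)[C@H:1](O2)[C@@H:2]1c1ccccc1` and `N#CC[N:3]1[C@@H:8]2[CH:9]=[C:6](Br)[C@@H:1](O2)[C@H:2]1c1ccccc1`, C6-C9 rises to a double bond and C2-N3 drops to a single bond. For the two sides of the step, the reaction energy in electronic energy between the separate, relaxed molecules of the two sides at ωB97M-V/def2-TZVP//B3LYP-D3(BJ)/def2-SVP in the gas phase for the trifluoromethyl member, -5.2 kcal/mol, and that for the cyanomethyl member, -4.8 kcal/mol, are about the same.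

Does the C8-N3 distance at the transition state go along with the barrier in this pair?

In this pair the lower barrier in electronic energy above the separated molecules at ωB97M-V/def2-TZVP//B3LYP-D3(BJ)/def2-SVP in the gas phase goes with the longer C8-N3 distance at the transition state.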